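Trust only what is drawn, to begin with. The reactant is `C[Se@:6](=[O:7])[C:1](C)(CC#N)[CH3:2]`. Se6 carries a methyl group and the oxygen O7, and it is bonded to C1. Besides Se6, C1 holds three carbon neighbours: a methyl group, a methylene arm that ends in the cyano group, and C2, a second methyl carbon, which bears H2. The step as drawn is `C[Se@:6](=[O:7])[C:1](C)(CC#N)[CH3:2]>>C[Se:6][OH:7].C[C:1](CC#N)=[CH2:2]`. The step drawn here, read from left to right, is a selenoxide syn elimination.

Compare the two sides atom by atom. O7 ends up bonded to the former H2 and still to Se6, so H2-O7 is the new bond. H2 has left C2, so H2-C2 breaks. Se6 has left C1, so C1-Se6 breaks as well. Se6-O7 drops to a single bond, and C2-C1 rises to a double bond. The selenium fragment keeps its methyl group, and C1 keeps its methyl group and the arm with the cyano group. H2, O7, Se6, C1 and C2 are the reacting atoms, and at the transition state they form a ring of five atoms.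

The drawing leaves open how high the path climbs and how the bonds share out the change. Those answers have to come from the calculation. What follows is electronic energy at B3LYP-D3(BJ)/def2-SVP in the gas phase, with each barrier counted from the minimum at the reactant end of the path, wherever nothing else is named. By bond order is meant the Wiberg bond order in the IAO basis, by charge the IAO charge.

Take the three drawn bonds that involve H2 and Se6 on the climb. What do H2-O7, H2-C2 and C1-Se6 measure there? Once 25% of the stretch of the path in which the bonds change lies behind, the electronic energy at B3LYP-D3(BJ)/def2-SVP in the gas phase has come to 8.8 kcal/mol above the minimum at the reactant end of the path; H2-O7 measures 1.77 Å (bond order 0.10), H2-C2 measures 1.12 Å (0.84), C1-Se6 measures 2.36 Å (0.64).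

Now the saddle point itself. Where does the transition state lie? The transition state comes at 51% of the stretch of the path in which the bonds change. How high does it stand? The calculation finds a barrier of 15.5 kcal/mol above the minimum at the reactant end of the path, in electronic energy at B3LYP-D3(BJ)/def2-SVP in the gas phase. Beside it stands a second computed figure, a barrier of 23.5 kcal/mol above the minimum at the reactant end of the path, in electronic energy at ωB97M-V/def2-TZVP//B3LYP-D3(BJ)/def2-SVP in the gas phase. Is this transition state early or late? Early or late is judged here by the bond orders: on average the three forming and breaking bonds have come 46% of their way at the transition state (early under 40%, late over 60%), which makes it central; the place on the way, in per cent of the stretch, is a second measure.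

A sceptic still wants the bonds taken pair by pair. Do H2-C2 and H2-O7 change together or one after the other? Along the path H2-C2 and H2-O7 change together. And where does C1-Se6 stand against H2-O7 at the transition state? C1-Se6 and H2-O7 are about equally far along at the transition state. Along the path the bonds change in one stage.

Then the far side of the saddle point. What is left of H2-C2 and C1-Se6 there? Once 76% of the stretch of the path in which the bonds change lies behind, the electronic energy at B3LYP-D3(BJ)/def2-SVP in the gas phase has come to 3.8 kcal/mol above the minimum at the reactant end of the path; H2-O7 measures 0.99 Å (bond order 0.77), H2-C2 measures 1.79 Å (0.10), C1-Se6 measures 2.71 Å (0.14). The path goes on beyond the point at 76% of that stretch: the energy there is still 9.4 kcal/mol above the minimum at the product end of the path. The calculation gives a reaction energy of -5.6 kcal/mol between the minima at the two ends of the path, in electronic energy at B3LYP-D3(BJ)/def2-SVP in the gas phase.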